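`C[S:9][O:6][C:2](C)(C)[C:4]#[C:7]c1ccccc1`

Two methyl groups sit on C2, a phenyl ring on C7 and a methyl group on S9 in the step `C[S:9][O:6][C:2](C)(C)[C:4]#[C:7]c1ccccc1>>C[S@@:9](=[O:6])[C:7](c1ccccc1)=[C:4]=[C:2](C)C`.

As drawn, from left to right, this step is a [2,3]-sigmatropic rearrangement of a propargylic sulfenate to an allenyl sulfoxide.

What does the starting molecule hold? In `C[S:9][O:6][C:2](C)(C)[C:4]#[C:7]c1ccccc1`, S9 carries its methyl group and a single bond to O6, O6 is singly bonded to C2, C2 is singly bonded to C4, and C4 is triple-bonded to C7, the carbon that carries the phenyl ring.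

Which sigma bonds are lost and gained? C2-O6 breaks, and a new bond C7-S9 forms.

Which atoms make up the ring at the saddle point? The reacting atoms S9, O6, C2, C4 and C7 form a ring of five atoms there.

What is new in the product? In `C[C:2](C)=[C:4]=[C:7](c1ccccc1)[S@@:9](C)=[O:6]`, C4 stands between two double bonds, one to C2 and one to C7, as the centre of an allene. S9 now bears C7 and a double bond to O6.

Geometries from B3LYP-D3(BJ)/def2-SVP; on them electronic energies in the gas phase, barriers from the reactant at its lowest located minimum.

The barrier of this step: 23.6 kcal/mol at M06-2X/def2-TZVP; 21.8 kcal/mol at ωB97M-V/def2-TZVP; the move, -1.8 kcal/mol.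

The median move among 138 steps of its class computed alike is -1.9 kcal/mol; eight of ten of those steps lie between -2.5 kcal/mol and -1.2 kcal/mol: this step lies inside that span.

The rule to carry over to a next step of this class computed alike: barrier at M06-2X/def2-TZVP plus the class's median gives the barrier at ωB97M-V/def2-TZVP, within 0.7 kcal/mol for eight of ten or more of the steps counted.

Taken as it is, this step's barrier at M06-2X/def2-TZVP misses the one at ωB97M-V/def2-TZVP by 1.8 kcal/mol; the median puts the sum at 21.7 kcal/mol, a distance of 0.1 kcal/mol: within the allowance.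

The 138 steps counted include this step.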